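Bonds to make and break, as drawn in `C/[CH:5]=[CH:6]/[CH:7]=[CH2:2].CC[C:4]#[C:8]C(C)=O>>CC[C:4]1=[C:8](C(C)=O)[CH2:2][CH:7]=[CH:6][C@H:5]1C`: C2-C8 and C5-C4 form, and no bond is lost outright.

The step drawn here, read from left to right, is a Diels-Alder reaction with an alkyne as the dienophile. Turning an acyl group about its bond to the alkyne carbon can give more than one saddle point, and only one of them is given here, so its barrier is not shown to be the lowest; in a check of twelve reactions of ester and ketone alkynes (b3lyp-d3bj with def2-svp, three starts each, one group turned) two or three were found, the next about as high as the lowest on ten.

The diene `[CH2:2]=[CH:7]/[CH:6]=[CH:5]/C` is an open chain: C2 is a terminal methylene, double-bonded to C7; C7 is joined by a single bond to C6; C6 is double-bonded to C5; and C5 carries a methyl group. The C6-C5 double bond is drawn trans. The alkyne `CC[C:4]#[C:8]C(C)=O` has C4 and C8 as its triple-bonded carbons: C4 carries an ethyl group, and C8 carries an acetyl group, with the ketone carbonyl attached directly to the triple bond. The pairing in the drawing is diene end C2 to C8, the acetyl-bearing carbon, and diene end C5 to C4, the ethyl-bearing carbon. In the same step C2-C7 drops to a single bond, C6-C5 drops to a single bond, C7-C6 rises to a double bond, and C8-C4 goes from a triple to a double bond. New in the product `CC[C:4]1=[C:8](C(C)=O)[CH2:2][CH:7]=[CH:6][C@H:5]1C` is a six-membered carbon ring holding the double bonds C7-C6 and C8-C4; C2 is now a ring methylene, and C5 is a stereocentre bearing its methyl group and one hydrogen.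

The two barriers told here count from the separated molecules; in this class two molecules meet at the saddle point; all at B3LYP-D3(BJ)/def2-SVP, geometries and harmonic frequencies too, as ideal gases at 298.15 K and 1 atm each. To the electronic barrier are added the changes in zero-point energy and thermal enthalpy and the entropy term, which is minus the temperature times the change in entropy. A correction of +15.2 kcal/mol leads from this step's barrier of 15.6 kcal/mol in electronic energy to 30.8 kcal/mol in free energy. Taken alone the entropy term amounts to +14.4 kcal/mol; joining two freely moving molecules into one unit at the saddle point trades translation and rotation for vibration. The class is counted over 377 steps: their median correction is +13.5 kcal/mol, and four in five of them fall between +11.9 kcal/mol and +15.3 kcal/mol; the step told here lies inside that range. With only the electronic barrier of a further step in hand: add 13.5 kcal/mol, keep 1.8 kcal/mol as margin; at least four of five counted steps lay inside. Tried on this step: 15.6 kcal/mol and 13.5 kcal/mol add up to 29.1 kcal/mol; the calculation gives 30.8 kcal/mol: 1.7 kcal/mol off, inside the margin.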